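Which bonds change in `COc1cccc(/[N:7]=[CH:5]/[N:4](C)[C:2](C)=O)c1>>COc1cccc([N:7](/[CH:5]=[N:4]/C)[C:2](C)=O)c1`, what stands at the reacting atoms, and what barrier does the calculation give for this step?

C2-N7 has to form and C2-N4 has to break. As drawn, from left to right, this step is a 1,3-shift of an acyl group between the two nitrogens of an amidine.

The reactant is a single neutral molecule, with a formal charge on no atom, and its reacting part is the open chain of N7, C5 and N4. N7 carries a benzene ring and is joined to C5 by a double bond; it has no other substituent. C5 bears one hydrogen and links the two nitrogens, with a single bond to N4. N4 bears three groups: C5, a methyl group and an acetyl group. C2 is the carbonyl carbon of that acetyl group, bonded to N4, to its oxygen by a double bond, and to a methyl group of its own. The benzene ring also carries a methoxy group, meta to the ring carbon that holds N7.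

Two further bonds take part in the step: N4-C5 rises to a double bond, and C5-N7 drops to a single bond. The benzene ring, the methoxy group, both methyl groups, the carbonyl oxygen and the hydrogen on C5 keep their bonds, and the product is an isomer of the reactant.

In the neutral product, N7 bears three groups: the benzene ring, C5 and the acetyl group, held by the new bond C2-N7. N4 now bears the methyl group and its double bond to C5.

The geometries come from B3LYP-D3(BJ)/def2-SVP; the barriers, electronic energies in the gas phase, count from the reactant at its lowest located minimum. From B3LYP/def2-SVP to B3LYP-D3(BJ)/def2-SVP this step's barrier goes from 39.7 kcal/mol to 39.1 kcal/mol: by -0.6 kcal/mol. The 49 steps of its class computed alike show +0.1 kcal/mol in the median for that change, eight of ten between -0.8 kcal/mol and +0.8 kcal/mol: this step lies inside that span. The class's median move, +0.1 kcal/mol, is small: what counts on a next step of this class computed alike is the allowance: the barrier at B3LYP/def2-SVP with the median added came within 0.9 kcal/mol of the barrier at B3LYP-D3(BJ)/def2-SVP in eight of ten or more of these steps. This step's own sum, 39.8 kcal/mol, misses its barrier at B3LYP-D3(BJ)/def2-SVP by 0.7 kcal/mol: within the allowance; without the median added the miss is 0.6 kcal/mol; this step is itself among the 49 steps counted.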